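The problem as it is set: the reaction `C[CH:8]([CH3:7])[CH:4](N)N[C:5]#[N:9]>>N[CH:4]1N/[C:5]1=[N:9]/[H].C[CH:8]=[CH2:7]` is to be followed through its saddle point. How high is the barrier, and how long are C4-C5, N9-H7, C4-C8 and C7-H7 at the transition state? For the convention, energies are given in electronic energy at B3LYP-D3(BJ)/def2-SVP in the gas phase, unless something else is named, and a barrier is counted from the minimum at the reactant end of the path.

What has to be known at the outset is which bonds are involved, and the drawn structures answer that. The reactant carries an isopropyl group on C4, and C4 also bears an amino group and the nitrogen that holds the cyano group. On the product side stand propene and a three-membered ring with an exocyclic imine. Two bonds form, C4-C5 and N9-H7. Two bonds break, C4-C8 and C7-H7. The reacting atoms form a ring of six atoms at the transition state.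

What would one say without a computer? The forecaster reasoned that cleaving a bond between two saturated carbons and lifting a hydrogen from a plain methyl group should cost much energy. It thought that the amino group on C4 and the nitrile nitrogen would help but could not make up for that cost. For the geometry, the forecaster expected the closing of the small ring to trail the cleavage, so that the new ring bond should still be long. The forecaster pictured the hydrogen roughly midway and expected it somewhat closer to nitrogen than to carbon, since it thought the nitrile nitrogen the stronger acceptor.

Now the height of the climb. The calculation finds a barrier of 96.6 kcal/mol in electronic energy above the minimum at the reactant end of the path at B3LYP-D3(BJ)/def2-SVP in the gas phase. On that figure, the blind forecast of 57.0 kcal/mol for the barrier in electronic energy above the minimum at the reactant end of the path at B3LYP-D3(BJ)/def2-SVP in the gas phase lies 39.6 kcal/mol under the calculated value.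

Where do the four bonds stand at the top? The optimised saddle point has lengths of 1.91 Å for C4-C5 and 1.29 Å for N9-H7 and 2.46 Å for C4-C8 and 1.36 Å for C7-H7 at the transition state. For the ring bond, the forecast of 2.15 Å for C4-C5 is 0.24 Å longer than the calculated value. The forecast of 1.35 Å for N9-H7 is 0.06 Å longer than the calculated value and counts as a hit.

How far has each bond changed? Here the bond orders are of Wiberg's kind, in the IAO basis and the charges are IAO charges. By that measure C4-C8 has made 66% of its change in bond order at the transition state, while C4-C5 has made 43% of its change in bond order. Over the whole set, on average the four forming and breaking bonds stand at 54% of their change in bond order, and along the path the bonds change in one stage.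

In short: a barrier of 96.6 kcal/mol in electronic energy above the minimum at the reactant end of the path at B3LYP-D3(BJ)/def2-SVP in the gas phase; C4-C5 at 1.91 Å and N9-H7 at 1.29 Å and C4-C8 at 2.46 Å and C7-H7 at 1.36 Å at the transition state.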